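`C[Si](C)(C)C[C@@:2]1(F)[CH:1]=[CH:4][C:3]1=O`

Start with the bonds to make and break and you find a single entry, C3-C2, in `C[Si](C)(C)C[C@@:2]1(F)[CH:1]=[CH:4][C:3]1=O>>C[Si](C)(C)C/[C:2](F)=[CH:1]/[CH:4]=[C:3]=O`. As drawn, from left to right, this step is an electrocyclic ring opening of a cyclobutenone to a vinylketene. What is the starting molecule? You are looking at a four-membered all-carbon ring with a ketone carbonyl and one ring double bond. Now put the labels on it. C3 carries the carbonyl oxygen and is joined to C2 and C4. C1 and C4 each carry one hydrogen and share the ring double bond. C2 carries a fluorine and a trimethylsilylmethyl group, and it is the one stereocentre of the reactant. And the product? You now have an open chain with a ketene at one end. What is gone? C3-C2 breaks. What is new on the product side? No pair of atoms becomes bonded that was apart in the reactant; the change lies in bonds already there. C1-C2 rises to a double bond, C3-C4 rises to a double bond, and C4-C1 drops to a single bond. What does the drawing fix at the new C1-C2 double bond? The trimethylsilylmethyl group stands trans to C4, and the fluorine stands cis to it. Each reaction energy is taken between the minima at the two ends of the path; only the level of the energy changes: the geometries are those of B3LYP-D3(BJ)/def2-SVP; electronic energies in the gas phase are used throughout. This step's reaction energy is -9.1 kcal/mol at B3LYP-D3(BJ)/def2-SVP and -5.3 kcal/mol at ωB97M-V/def2-TZVP; that is a shift of +3.8 kcal/mol. In this class, with 127 steps counted, the median shift is +3.3 kcal/mol and eight of ten fall between +1.9 kcal/mol and +5.0 kcal/mol; this step, one of those counted, lies inside that span. On a further step of the class, add 3.3 kcal/mol to its reaction energy at B3LYP-D3(BJ)/def2-SVP to estimate the one at ωB97M-V/def2-TZVP, give or take 1.7 kcal/mol, that span's farthest reach from its median; it is the shift's spread that the margin measures: how near either level comes to the true value is another matter. This step by the rule: -9.1 kcal/mol plus 3.3 kcal/mol comes to -5.8 kcal/mol, against -5.3 kcal/mol at ωB97M-V/def2-TZVP; the difference, 0.5 kcal/mol, is inside the margin.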